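The bonds that have to be made and broken stand in the labelled reaction `C[CH:5]=[N+:4]=[N-:2].CC(C)(C)O/[CH:1]=[CH:6]/C>>CC(C)(C)O[C@@H:1]1[N:2]=[N:4][C@@H:5](C)[C@H:6]1C`. Two bonds form, C5-C6 and N2-C1. The C5-N4 bond drops to a single bond, and the C6-C1 bond drops to a single bond. C5 is the diazo carbon and carries a methyl group; N4 is the central nitrogen, with a positive formal charge, and N2 the terminal one, with a negative formal charge. C1 carries the tert-butoxy group and C6 a methyl group. In the product, C1, N2, N4, C5 and C6 make up one ring, and the formal charges are gone. As drawn, from left to right, this step is a 1,3-dipolar cycloaddition of a diazo compound to an alkene.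

The saddle point and the minima on both sides were optimised at B3LYP-D3(BJ)/def2-SVP, and at the saddle point the reacting atoms form a ring of five atoms. On those geometries, B3LYP-D3(BJ)/6-31G(d) and PBE0-D3(BJ)/def2-TZVP enter as single points. What does each change of level do to the barrier of this one saddle point, and how high is that barrier at each level? Unless something else is named, barriers are counted from the separated molecules and given in electronic energy, in the gas phase, at B3LYP-D3(BJ)/def2-SVP. Take to begin with the level that keeps the functional and changes the basis set. In electronic energy in the gas phase, the change from B3LYP-D3(BJ)/def2-SVP to B3LYP-D3(BJ)/6-31G(d)//B3LYP-D3(BJ)/def2-SVP lowers the barrier, counted from the separated molecules, by 1.2 kcal/mol. Next comes the level with another functional and another basis set. There, in electronic energy in the gas phase, the change from B3LYP-D3(BJ)/def2-SVP to PBE0-D3(BJ)/def2-TZVP//B3LYP-D3(BJ)/def2-SVP raises the barrier, counted from the separated molecules, by 1.6 kcal/mol. As for the barriers themselves, the barrier in electronic energy above the separated molecules in the gas phase, always with the saddle point and the minima on both sides as optimised at B3LYP-D3(BJ)/def2-SVP, comes to 13.6 kcal/mol at B3LYP-D3(BJ)/def2-SVP, 12.4 kcal/mol at B3LYP-D3(BJ)/6-31G(d) and 15.2 kcal/mol at PBE0-D3(BJ)/def2-TZVP.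

How far apart do the two ends of the path lie? The step from the reactants to the product carries a -34.4 kcal/mol reaction energy at B3LYP-D3(BJ)/def2-SVP in the gas phase, in electronic energy, between the separate, relaxed molecules of the two sides. Next in the same order of levels stands a -37.8 kcal/mol reaction energy at B3LYP-D3(BJ)/6-31G(d)//B3LYP-D3(BJ)/def2-SVP in the gas phase, in electronic energy, between the separate, relaxed molecules of the two sides. The third value is a -39.5 kcal/mol reaction energy at PBE0-D3(BJ)/def2-TZVP//B3LYP-D3(BJ)/def2-SVP in the gas phase, in electronic energy, between the separate, relaxed molecules of the two sides.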